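How high is the barrier between these two molecules and the ring they make? Here is the reaction as drawn, with the reacting atoms numbered: `FC(F)(F)[C:8]#[N+:6][S-:1].FC(F)(F)/[N:2]=[CH:3]/c1ccccc1>>FC(F)(F)[C:8]1=[N:6][S:1][C@H:3](c2ccccc2)[N:2]1C(F)(F)F`. As drawn, from left to right, this step is a 1,3-dipolar cycloaddition of a nitrile sulfide to an imine. Partner A is `FC(F)(F)[C:8]#[N+:6][S-:1]`, which bears S1, N6 and C8, and partner B is `FC(F)(F)/[N:2]=[CH:3]/c1ccccc1`, which bears N2 and C3.

Start with what the drawing tells anyone planning this reaction. The product is a five-membered ring, and every atom of both partners ends up in it or attached to it. Two bonds have to form, C8-N2 and S1-C3. In the drawing, C8-N6 goes from a triple to a double bond, and N2-C3 drops to a single bond. C8 carries a trifluoromethyl group and N2 carries another one, while C3 carries a hydrogen and a phenyl ring.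

That leaves some plain questions. Do the new bonds come in one go, or does an intermediate lie on the way? Along the path the bonds change in one stage. The saddle point has a single imaginary frequency of 265i cm-1. How close have the reacting atoms come there? The optimised structure has 2.04 Å for C8-N2 and 2.87 Å for S1-C3 at the transition state. For comparison, the ring at the product end of the path has a C8-N2 distance of 1.41 Å at the product end of the path and an S1-C3 distance of 1.88 Å.

Now for bond orders, bond orders are Wiberg bond orders in the IAO basis and charges are IAO charges, at B3LYP-D3(BJ)/def2-SVP. How far has each new bond come? The bond order of S1-C3 at the transition state, 0.21, is smaller than that of C8-N2, 0.32. C8-N2 has covered 29% of the way to its product bond order at the transition state, and S1-C3 has covered 21% of the way to its product bond order. The bonds of the partners stand at a C8-N6 bond order of 2.16 and an N2-C3 bond order of 1.56. Where does this point lie between the two ends? The transition state is early.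

Which partner hands over electrons? Partner B has given up 0.03 e of charge at the transition state, and partner A has taken up 0.03 e of charge at the transition state.

Next comes the price of the step, and here a convention is needed: unless something else is named, an energy here is an electronic energy at ωB97M-V/def2-TZVP on geometries from B3LYP-D3(BJ)/def2-SVP in the gas phase, and a barrier is counted from the complex of the two partners. What does it cost to bend each partner into shape? The electronic distortion energy of partner B at B3LYP-D3(BJ)/def2-SVP in the gas phase, 3.0 kcal/mol, is smaller than that of partner A, 12.4 kcal/mol. Against that bending stands an electronic interaction energy of -18.3 kcal/mol between the two distorted partners at the transition state at B3LYP-D3(BJ)/def2-SVP in the gas phase.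

Back to the opening question. The calculation gives a 10.0 kcal/mol barrier in electronic energy above the complex of the two partners at ωB97M-V/def2-TZVP//B3LYP-D3(BJ)/def2-SVP in the gas phase. Where does the step end once the ring has closed? It ends with a reaction energy in electronic energy between the minima at the two ends of the path at ωB97M-V/def2-TZVP//B3LYP-D3(BJ)/def2-SVP in the gas phase that comes to -38.6 kcal/mol.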